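`[BH3-:3][NH3+:4].COC[C:9](c1ccncc1)=[O:5]>>[BH2:3][NH2:4].COC[C@@H:9](c1ccncc1)[OH:5]`

`[BH3-:3][NH3+:4].COC[C:9](c1ccc(F)cc1)=[O:5]>>[BH2:3][NH2:4].COC[C@@H:9](c1ccc(F)cc1)[OH:5]`

The two reactions shown share their class: either one, taken from left to right as drawn, is a transfer of two hydrogens from an amine borane to a carbonyl group.

The 4-pyridyl member and the 4-fluorophenyl member share the amine borane on the left-hand side, with H3 on B3 and H4 on N4, and share the boron-nitrogen molecule on the right-hand side, with two hydrogens on each of B3 and N4. The partner on the left-hand side of each is a ketone whose carbonyl carbon C9 carries a methoxymethyl group and a ring; on the right-hand side it is an alcohol. Two bonds form, H4-O5 and H3-C9, and two break, H4-N4 and B3-H3. C9-O5 drops to a single bond, and C9 is drawn with one defined configuration. The formal charges of the amine borane, negative on B3 and positive on N4, are gone on the right-hand side.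

The one group changed is the ring: a 4-pyridyl group in the 4-pyridyl member, a 4-fluorophenyl group in the 4-fluorophenyl member. On both sides of each reaction it sits directly on C9, an atom whose bonds change. It is attached through the ring carbon opposite the position that differs. The ring nitrogen and the fluorine lie further off, across the ring from C9.

In the solvent model no structure is relaxed again: reactants and products stand as optimised in the gas phase; neither the kind of energy nor the level changes: each number is an electronic reaction energy at B3LYP-D3(BJ)/def2-SVP; both reaction energies are defined alike: the difference between the separate, relaxed molecules of the two sides, with the left-hand side subtracted; reaction energies are ranked with their signs, the more negative being the lower, and not ranked at 1.0 kcal/mol or less apart.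

The reaction energies in the gas phase are -21.5 kcal/mol (the 4-pyridyl member) and -17.6 kcal/mol (the 4-fluorophenyl member); the difference comes to 3.9 kcal/mol, and the lower value belongs to the 4-pyridyl member.

The 4-pyridyl member's reaction energy in a conductor-like polarizable continuum model of toluene amounts to -15.6 kcal/mol, the 4-fluorophenyl member's to -11.9 kcal/mol, so that the 4-pyridyl member lies 3.7 kcal/mol lower.

On paper, the 4-fluorophenyl member's reaction forwards and the 4-pyridyl member's backwards add up to an exchange, whose energy is the 4-fluorophenyl member's reaction energy less the 4-pyridyl member's.

Between the gas phase and the conductor-like model of toluene the shifts in reaction energy are +5.9 kcal/mol for the 4-pyridyl member, +5.7 kcal/mol for the 4-fluorophenyl member; the difference between the two changes by 0.2 kcal/mol, from +3.9 kcal/mol to +3.7 kcal/mol.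

For 271 pairs from 249 reactions of the class, by size, reaction energies shift by 5.8 kcal/mol in the median and differences change by 0.4 kcal/mol; eight in ten differences change by no more than 0.7 kcal/mol; ranking is possible in the gas phase for 198 pairs: in the conductor-like model of toluene the ranking comes out the same in 190, opposite in none, too close to call in 8; that count includes this pair.

Given a further pair from this class, carry the difference in the gas phase over unchanged; eight times out of ten the difference in the conductor-like model of toluene lies within 0.7 kcal/mol of that; the lower member stays the lower in 190 of 198 pairs that can be ranked; for a single reaction energy the median shift is 5.8 kcal/mol, two times the difference's 0.4 kcal/mol or more; agreement between the two settings is counted; the accuracy of the continuum model is a separate matter.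

Held against that rule, this pair's difference changes by 0.2 kcal/mol, within the rule's 0.7 kcal/mol; the 4-pyridyl member stays the lower member, in the gas phase and in the conductor-like model of toluene.

How often such an estimate holds was counted on some computed cases of the class; for further cases it may hold less often.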